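`CC[C:6](=[O:1])/[CH:5]=[C:7](/C)[O:4][C:3](=O)C(F)(F)F>>CC/[C:6]([O:1][C:3](=O)C(F)(F)F)=[CH:5]/[C:7](C)=[O:4]`

`CC[C:6](=[O:1])/[CH:5]=[C:7](/C)[O:4][C:3](=O)c1ccc(Cl)cc1>>CC/[C:6]([O:1][C:3](=O)c1ccc(Cl)cc1)=[CH:5]/[C:7](C)=[O:4]`

The two reactions drawn here belong to one class: read from left to right, each is a 1,5-shift of an acyl group between the two oxygens of an enol ester of a 1,3-dicarbonyl compound.

The single change between the two structures is the group on C3, the carbonyl carbon of the ester. The trifluoromethyl member carries there a carbon bearing three fluorine atoms, and the 4-chlorophenyl member a benzene ring with chlorine at the position opposite its bond to C3. This group is bonded directly to the atom that gains one bond and loses another, and it stays on C3. The remaining atoms are common to both members. Each reactant is built on a chain of three carbons, C6, C5 and C7. C6 bears an ethyl group and is a ketone carbonyl carbon, double-bonded to O1. C5 carries one hydrogen and is double-bonded to C7. C7 bears a methyl group and O4, and O4 is the ester oxygen bonded to C3. In both reactions O1-C3 forms and O4-C3 breaks, so C3 passes from O4 to O1 with its carbonyl oxygen and its varied group. In the same step C6-C5 rises to a double bond, C7-O4 rises to a double bond, O1-C6 drops to a single bond and C5-C7 drops to a single bond. Each product is an isomer of its reactant: O1 is now the ester oxygen on C6, C6 is double-bonded to C5, and C7, with its methyl group, is a ketone carbonyl carbon, double-bonded to O4.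

All barriers here come from one level, B3LYP-D3(BJ)/def2-SVP, in the gas phase; both members' barriers are counted from the reactant at its lowest located minimum; no structure is optimised anew for the other kind of energy: geometries and harmonic frequencies are those of B3LYP-D3(BJ)/def2-SVP; at 1.0 kcal/mol or less a gap counts as too close to call; a free energy here means 298.15 K and an ideal gas at 1 atm for every molecule.

In electronic energy one finds a barrier of 8.7 kcal/mol for the trifluoromethyl member and of 15.4 kcal/mol for the 4-chlorophenyl member; the trifluoromethyl member's is the lower by 6.7 kcal/mol.

The trifluoromethyl member's barrier stands at 9.2 kcal/mol and the 4-chlorophenyl member's at 15.2 kcal/mol in free energy, a gap of 6.0 kcal/mol with the trifluoromethyl member as the lower.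

Between electronic energy and free energy the two barriers move by +0.5 kcal/mol (the trifluoromethyl member) and -0.2 kcal/mol (the 4-chlorophenyl member); taken as the 4-chlorophenyl member's barrier less the trifluoromethyl member's, the gap is +6.7 kcal/mol in electronic energy and +6.0 kcal/mol in free energy, a move of 0.7 kcal/mol.

Across 311 counted pairs of 235 reactions in this class, the sizes of the moves have these medians: 0.6 kcal/mol for a barrier, 0.4 kcal/mol for a gap; for eight of ten gaps the move is 0.7 kcal/mol or less; where the gap is called in electronic energy, in 175 pairs, the order holds in free energy in 148, turns in none and is too close to call in 27; the count holds this pair too.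

As for a further pair of this class, the gap in free energy is estimated as the gap in electronic energy, plus or minus 0.7 kcal/mol in eight cases of ten; the barriers themselves move somewhat further: 0.6 kcal/mol in the median against 0.4 kcal/mol, less than twice as far; the 0.7 kcal/mol comes from the spread of the gaps' moves and holds nothing of the error of the harmonic treatment.

The gap of this pair moves by 0.7 kcal/mol, which lies within the 0.7 kcal/mol of eight in ten; and the order stands: the lower barrier is the trifluoromethyl member's in electronic energy and in free energy.

How often such an estimate holds was counted on some computed cases of the class; for further cases it may hold less often.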